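In `O=C(C(F)(F)F)[C:3]1=[CH:1][C@H:5]2CC[C@@H:4]1[C:9]2=[O:6]>>[O+:6]#[C-:9].O=C(C(F)(F)F)[C:3]1=[CH:4]CC[CH:5]=[CH:1]1` the bonds to be broken are C5-C9 and C4-C9, and the bonds to be made are the double bonds C5-C1 and C3-C4. As drawn, from left to right, this step is a cheletropic loss of carbon monoxide from a cyclic ketone to a diene. The reactant `[O:6]=[C:9]1[C@H:4]2CC[C@@H:5]1[CH:1]=[C:3]2C(=O)C(F)(F)F` is a bicyclic ketone with seven ring carbons. C4 and C5 are its two bridgeheads, each bearing one hydrogen, and three bridges join them. The one-atom bridge is the carbonyl carbon C9, which carries O6 through a double bond. The second bridge is the alkene unit C3 and C1, with C3 bonded to C4 and C1 bonded to C5. The third bridge consists of two methylene groups, which carry no labels and stand outside the list of changing bonds. Apart from C9, the ring atoms form a six-membered ring, and C9 links C4 and C5 across it. C1 bears one hydrogen. C3 bears no hydrogen; its substituent is a trifluoroacetyl group, attached through the carbonyl carbon of that group. C9 and O6 leave as carbon monoxide, `[C-:9]#[O+:6]`, drawn with a triple bond between C9 and O6, a formal negative charge on C9 and a formal positive charge on O6. The organic product is `O=C([C:3]1=[CH:4]CC[CH:5]=[CH:1]1)C(F)(F)F`, a six-membered ring with two carbon-carbon double bonds. C5-C1 rises to a double bond and C3-C4 rises to a double bond, while C1-C3 drops to a single bond. C4 and C5 are now alkene carbons with one hydrogen each, and C3 carries the trifluoroacetyl group on an inner carbon of the diene. Electronic energies in the gas phase, barriers from the reactant at its lowest located minimum; both levels on geometries from B3LYP-D3(BJ)/def2-SVP. 33.4 kcal/mol at M06-2X/def2-TZVP, 36.0 kcal/mol at ωB97M-V/def2-TZVP: this step's barrier moves by +2.6 kcal/mol between the two. Over 378 steps of the class, computed alike, that change has a median of +2.4 kcal/mol; its middle eight tenths run from +2.0 kcal/mol to +2.7 kcal/mol: this step lies inside that span. What to allow for on a next step of this class computed alike: 0.4 kcal/mol around the barrier at M06-2X/def2-TZVP with the class's median added, as in eight of ten or more of these steps. On this step itself 33.4 kcal/mol with the median added gives 35.8 kcal/mol, 0.2 kcal/mol from the 36.0 kcal/mol at ωB97M-V/def2-TZVP: within that allowance.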